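`COc1cccc([C:2]2=[CH:4][CH2:9]N(C)[CH2:3]2)c1>>COc1cccc(-[c:2]2[cH:4][cH:9]n(C)[cH:3]2)c1.[H][H]`

`CN1[CH2:9][CH:4]=[CH:2][CH2:3]1>>Cn1[cH:9][cH:4][cH:2][cH:3]1.[H][H]`

The two reactions shown share their class: either one, taken from left to right as drawn, is a loss of dihydrogen from a five-membered ring (a 1,4-elimination across the ring).

Same in both reactions: the left-hand side is one molecule, a five-membered ring in which a nitrogen bearing a methyl group stands between C3 and C9, and C2 and C4 close the ring with a double bond between them. The right-hand side is two molecules: dihydrogen and a pyrrole ring, with the methyl group on its nitrogen. Note for later: the H9-C9 and C3-H3 bonds are gone, so C9 and C3 each keep one of the two hydrogens they carry on the left. H9-H3 is the new bond, and it makes up the dihydrogen. In the ring, C4-C2 drops to a single bond, while C9-C4 and C2-C3 each rise to a double bond. The one group that is changed stands on C2, on both sides: a hydrogen in the hydrogen member, a 3-methoxyphenyl group in the 3-methoxyphenyl member. So it sits on an atom whose ring bonds change, next to C3 and C4, and two ring bonds from C9. The methoxy group lies further off, at the meta position of the phenyl ring.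

The reaction energies compared come from the single level B3LYP-D3(BJ)/def2-SVP, for the gas phase; the same structures, optimised at B3LYP-D3(BJ)/def2-SVP, are used for both kinds of energy, and the harmonic frequencies come from that level; which member has the lower, that is the more negative, reaction energy is said only for differences above 1.0 kcal/mol; both reaction energies are defined alike: the difference between the separate, relaxed molecules of the two sides, with the left-hand side subtracted; each free energy is that of ideal gases at 1 atm and 298.15 K; one molecule ends as two in both reactions: translation and rotation are gained at the cost of vibration, a gain of entropy that the free energy counts and the electronic energy does not.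

The reaction energies in electronic energy are 4.9 kcal/mol (the 3-methoxyphenyl member) and 3.6 kcal/mol (the hydrogen member): the hydrogen member is lower in reaction energy by 1.3 kcal/mol.

Taken in free energy, the reaction energy is -9.9 kcal/mol in the 3-methoxyphenyl member's case and -11.2 kcal/mol in the hydrogen member's: a difference of 1.3 kcal/mol, and the hydrogen member lies lower.

Run the hydrogen member's reaction forwards and the 3-methoxyphenyl member's backwards, on paper: the energy of that exchange is the hydrogen member's reaction energy less the 3-methoxyphenyl member's.

From electronic energy to free energy, -14.8 kcal/mol is the shift of the 3-methoxyphenyl member's reaction energy and -14.8 kcal/mol that of the hydrogen member's; the difference is -1.3 kcal/mol both times: unchanged to the tenth.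

The count for this class covers 213 pairs built from 178 reactions: the median sizes are 14.7 kcal/mol for the shift of a reaction energy and 0.2 kcal/mol for the change of a difference; in eight pairs out of ten the change stays at 0.4 kcal/mol or less; a lower member can be named in electronic energy in 88 pairs: in free energy the same member is lower in 74, the other in none, and the call is too close in 14; this pair was itself counted.

If a further pair from the class is to be judged, no correction is applied: the difference in electronic energy is taken over in free energy, and eight times out of ten that misses by 0.4 kcal/mol or less; in 74 of the 88 ranked pairs the lower member stays the same; for a single reaction energy the median shift is 14.7 kcal/mol, two times the difference's 0.2 kcal/mol or more; the counts compare one setting with the other and give no verdict on the harmonic treatment.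

The rule holds exactly here: the difference is the same to the tenth at both settings; and the hydrogen member keeps the lower reaction energy from electronic energy to free energy.

How often such an estimate holds was counted on some computed cases of the class; for further cases it may hold less often.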